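`FC(F)(F)[S@:6]([CH2:5][CH:2]=[CH2:1])=[O:3]`

Student: Which bonds change when this sulfoxide rearranges, and what can I say about its barrier?

Tutor: Begin at the sulfur: S6 carries the trifluoromethyl group, the doubly bonded oxygen O3 and the methylene carbon C5 of an allyl chain, in the step `FC(F)(F)[S@:6]([CH2:5][CH:2]=[CH2:1])=[O:3]>>FC(F)(F)[S:6][O:3][CH2:1][CH:2]=[CH2:5]`. The step drawn here, read from left to right, is a [2,3]-sigmatropic rearrangement of an allylic sulfoxide or selenoxide (the Mislow-Evans type). The reactant is an allylic sulfoxide, and the product is a sulfenate ester with its allyl group on oxygen. Along the chain, C5 and C1 each carry two hydrogens, C2 carries one, and no other substituent stands there. C1-O3 forms, a new bond between the oxygen and the terminal alkene carbon. C5-S6 breaks. C2-C5 rises to a double bond, while C1-C2 drops to a single bond, and S6-O3 drops to a single bond too. At the saddle point the reacting atoms form a ring of five atoms.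

The barriers told here are electronic energies, all at B3LYP-D3(BJ)/def2-SVP; each barrier stands above the reactant at its lowest located minimum; a solvent model enters by single points alone, on the geometries optimised in the gas phase. This step's barrier stands at 10.9 kcal/mol in the gas phase and at 12.4 kcal/mol in a conductor-like polarizable continuum model of toluene; that makes a shift of +1.5 kcal/mol. Looking at all 157 counted steps of this class, the median shift of the barrier is +1.5 kcal/mol; eight of ten lie between +1.0 kcal/mol and +1.8 kcal/mol; this step, itself counted, lies within that span. If a further step of this class is in question, the class's rule gives that step's barrier in the conductor-like model of toluene as the one in the gas phase plus 1.5 kcal/mol, plus or minus 0.5 kcal/mol, the farthest that the span runs from its median; no error of a continuum model is in that margin, only the spread of the shift. For the step at hand, 10.9 kcal/mol plus 1.5 kcal/mol gives 12.4 kcal/mol, the very value computed in the conductor-like model of toluene, to the tenth; without the 1.5 kcal/mol of the rule the gap is 1.5 kcal/mol. With the geometries unchanged, a better level, ωB97M-V/def2-TZVP, gives this step a gas-phase barrier of 22.4 kcal/mol.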